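Note to self: one saddle point, four levels. Start with what is drawn. The chain `[CH2:9]=[CH:2]/[CH:1]=[CH:3]/Br` has two double bonds in a row, with bromine on C3 at one end and a bare methylene, C9, at the other. The partner `CN(C)C(=O)C[CH:4]=[O:5]` is an aldehyde: C4 carries O5, one hydrogen and a methylene that leads on to the dimethylamide group.

The reaction as drawn: `Br/[CH:3]=[CH:1]/[CH:2]=[CH2:9].CN(C)C(=O)C[CH:4]=[O:5]>>CN(C)C(=O)C[C@@H:4]1[CH2:9][CH:2]=[CH:1][C@H:3](Br)[O:5]1`.

As drawn, from left to right, this step is a hetero-Diels-Alder reaction of a diene with a heterodienophile.

Reading the product, two bonds form, C9-C4 and C3-O5, and they close a ring of six atoms with O5 in it. C3 keeps its bromine and now sits next to O5, while C4 keeps the side chain with the dimethylamide group. C1-C3 drops to a single bond, C9-C2 drops to a single bond, C4-O5 drops to a single bond, and C2-C1 rises to a double bond.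

The saddle point and the minima on both sides were optimised at B3LYP-D3(BJ)/def2-SVP, and every other level here is a single point on those structures. At that saddle point the reacting atoms form a ring of six atoms, and the shape is endo. What does each of the other three levels do to the barrier? How high is the barrier at each one? And what is the reaction energy at each?

Unless the sentence names something else, read every energy as electronic energy at B3LYP-D3(BJ)/def2-SVP in the gas phase and every barrier as measured from the separated molecules.

Order for these notes: the level that keeps the basis set of the geometry, then the two that share a different basis set. Going from B3LYP-D3(BJ)/def2-SVP to PBE0-D3(BJ)/def2-SVP//B3LYP-D3(BJ)/def2-SVP, in electronic energy in the gas phase, lowers the barrier, counted from the separated molecules, by 2.2 kcal/mol. Moving to the pair on the other basis set, going from B3LYP-D3(BJ)/def2-SVP to M06-2X/def2-TZVP//B3LYP-D3(BJ)/def2-SVP, in electronic energy in the gas phase, raises the barrier, counted from the separated molecules, by 5.8 kcal/mol. For the second of that pair, going from B3LYP-D3(BJ)/def2-SVP to ωB97M-V/def2-TZVP//B3LYP-D3(BJ)/def2-SVP, in electronic energy in the gas phase, raises the barrier, counted from the separated molecules, by 5.1 kcal/mol.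

Now the barriers themselves, same order, opening with the level of the geometry. The saddle point carries an 18.8 kcal/mol barrier at B3LYP-D3(BJ)/def2-SVP in the gas phase, in electronic energy, above the separated molecules. Next comes a 16.6 kcal/mol barrier at PBE0-D3(BJ)/def2-SVP//B3LYP-D3(BJ)/def2-SVP in the gas phase, in electronic energy, above the separated molecules. The pair then brings a 24.6 kcal/mol barrier at M06-2X/def2-TZVP//B3LYP-D3(BJ)/def2-SVP in the gas phase, in electronic energy, above the separated molecules. The list closes with a 23.9 kcal/mol barrier at ωB97M-V/def2-TZVP//B3LYP-D3(BJ)/def2-SVP in the gas phase, in electronic energy, above the separated molecules.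

Now the two ends of the step, on the same structures and in the same order. The calculation has a reaction energy of -34.7 kcal/mol at B3LYP-D3(BJ)/def2-SVP in the gas phase, in electronic energy, between the separate, relaxed molecules of the two sides. Next stands a reaction energy of -42.2 kcal/mol at PBE0-D3(BJ)/def2-SVP//B3LYP-D3(BJ)/def2-SVP in the gas phase, in electronic energy, between the separate, relaxed molecules of the two sides. The pair opens with a reaction energy of -33.9 kcal/mol at M06-2X/def2-TZVP//B3LYP-D3(BJ)/def2-SVP in the gas phase, in electronic energy, between the separate, relaxed molecules of the two sides. Its second member comes out with a reaction energy of -33.5 kcal/mol at ωB97M-V/def2-TZVP//B3LYP-D3(BJ)/def2-SVP in the gas phase, in electronic energy, between the separate, relaxed molecules of the two sides.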